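`NC(=O)/[C:1](=[CH:6]\CCCC[CH:2]=[CH2:9])[CH:4]=[CH2:7]`

A: The bonds to make are C6-C2 and C7-C9, read from the drawing `NC(=O)/[C:1](=[CH:6]\CCCC[CH:2]=[CH2:9])[CH:4]=[CH2:7]>>NC(=O)[C:1]1=[CH:4][CH2:7][CH2:9][C@@H:2]2CCCC[C@H:6]21`. No bond breaks: C6-C1, C4-C7 and C2-C9 each drop to a single bond, and C1-C4 rises to a double bond. At the transition state the ring fusion is trans.

B: The step drawn here, read from left to right, is an intramolecular Diels-Alder reaction.

B: How high is the saddle point, then? Which of its numbers do we call the barrier, and from which starting point do we count it?

A: We need one convention before any energy: energies are given in electronic energy at ωB97M-V/def2-TZVP//B3LYP-D3(BJ)/def2-SVP in the gas phase and a barrier is counted from the reactant at its lowest located minimum, unless something else is named. On that footing, the calculation assigns the step a 26.4 kcal/mol barrier in electronic energy above the reactant at its lowest located minimum at ωB97M-V/def2-TZVP//B3LYP-D3(BJ)/def2-SVP in the gas phase.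

B: What happens once zero-point energy enters?

A: The step then shows a 27.4 kcal/mol barrier in electronic energy with zero-point energy above the reactant at its lowest located minimum at ωB97M-V/def2-TZVP//B3LYP-D3(BJ)/def2-SVP in the gas phase. At B3LYP-D3(BJ)/def2-SVP in the gas phase, electronic energy with zero-point energy in place of electronic energy moves the barrier, counted from the reactant at its lowest located minimum, by 1.0 kcal/mol: the two values count as about the same.

B: And enthalpy?

A: Enthalpy comes out as a 26.1 kcal/mol barrier in enthalpy above the reactant at its lowest located minimum at ωB97M-V/def2-TZVP//B3LYP-D3(BJ)/def2-SVP in the gas phase. At B3LYP-D3(BJ)/def2-SVP in the gas phase, enthalpy in place of electronic energy moves the barrier, counted from the reactant at its lowest located minimum, by 0.3 kcal/mol: the two values count as about the same.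

B: What comes next?

A: The computed saddle point stands at a 30.0 kcal/mol barrier in free energy (harmonic, 1 atm) above the reactant at its lowest located minimum at ωB97M-V/def2-TZVP//B3LYP-D3(BJ)/def2-SVP in the gas phase. At B3LYP-D3(BJ)/def2-SVP in the gas phase, free energy (harmonic, 1 atm) in place of electronic energy raises the barrier, counted from the reactant at its lowest located minimum, by 3.6 kcal/mol.

B: What do the low modes do to that figure?

A: Their treatment brings a 29.2 kcal/mol barrier in free energy (low modes after Grimme, 1 atm) above the reactant at its lowest located minimum at ωB97M-V/def2-TZVP//B3LYP-D3(BJ)/def2-SVP in the gas phase.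

B: What does the standard state of a free energy stand for?

A: It is the reference concentration or pressure at which every species is taken when its free energy is counted.

B: What appears with concentration as the reference?

A: The harmonic treatment shows a 30.0 kcal/mol barrier in free energy (harmonic, 1 M) above the reactant at its lowest located minimum at ωB97M-V/def2-TZVP//B3LYP-D3(BJ)/def2-SVP in the gas phase. The Grimme treatment shows a 29.2 kcal/mol barrier in free energy (low modes after Grimme, 1 M) above the reactant at its lowest located minimum at ωB97M-V/def2-TZVP//B3LYP-D3(BJ)/def2-SVP in the gas phase.

B: That leaves the zero. Up to now every count began at the reactant at its lowest located minimum. Is there another place to begin?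

A: The minimum at the reactant end of the path is a starting point of its own. The step has a 24.2 kcal/mol barrier in electronic energy above the minimum at the reactant end of the path at ωB97M-V/def2-TZVP//B3LYP-D3(BJ)/def2-SVP in the gas phase.

B: Where does the step lead?

A: The path has a -39.1 kcal/mol reaction energy in electronic energy between the minima at the two ends of the path at B3LYP-D3(BJ)/def2-SVP in the gas phase.

B: It also has a -41.5 kcal/mol reaction energy in electronic energy between the minima at the two ends of the path at ωB97M-V/def2-TZVP//B3LYP-D3(BJ)/def2-SVP in the gas phase.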